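`FC(F)(F)[C:1]([CH:10]=[C:5]=[O:6])=[O:7].FC(F)(F)[C:3]#[CH:8]>>FC(F)(F)[c:1]1[cH:10][c:5](=[O:6])[cH:8][c:3](C(F)(F)F)[o:7]1`

`Cl[C:1]([CH:10]=[C:5]=[O:6])=[O:7].FC(F)(F)[C:3]#[CH:8]>>FC(F)(F)[c:3]1[o:7][c:1](Cl)[cH:10][c:5](=[O:6])[cH:8]1`

One class holds both reactions shown: taken from left to right as drawn, either one is a [4+2] cycloaddition of an alpha-oxoketene with an alkyne to a 4H-pyran-4-one.

The left-hand side of each reaction holds the same alkyne, whose C3 bears a trifluoromethyl group and whose C8 bears a hydrogen, beside an alpha-oxoketene built on the same chain of atoms: O7 doubly bonded to C1, C1 singly bonded to C10, C10 doubly bonded to C5, and C5 doubly bonded to O6. The right-hand side of each is one molecule, a six-membered ring of O7, C1, C10, C5, C8 and C3, with O6 outside the ring on C5. Two bonds stand on the right-hand side that the left-hand side lacks: O7-C3 and C5-C8 form in both reactions. No bond of the left-hand side is gone. Others change as drawn: C1-C10 rises to a double bond, O7-C1 drops to a single bond, C10-C5 drops to a single bond, and C3-C8, a triple bond on the left-hand side, is drawn as a double bond on the right-hand side.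

The one group that is changed stands on C1: a trifluoromethyl group in the trifluoromethyl member, a chlorine atom in the chloro member. On the left-hand side C1 is the carbonyl carbon of the alpha-oxoketene; on the right-hand side it is the ring carbon between O7 and C10. The group thus sits on an atom whose drawn bonds to O7 and C10 change, and next to O7, one end of the new bond O7-C3. C1 itself is an end of neither new bond.

Two reaction energies within 1.0 kcal/mol of each other are too close to call; otherwise the more negative one is named as the lower; the structures of reactants and products were optimised once, in the gas phase, and both media use them; either member's reaction energy is a difference between the separate, relaxed molecules of the two sides: right-hand side less left-hand side; the level B3LYP-D3(BJ)/def2-SVP and electronic energy are common to the four reaction energies.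

The reaction energies in the gas phase are -64.4 kcal/mol (the trifluoromethyl member) and -52.6 kcal/mol (the chloro member), so that the trifluoromethyl member lies 11.8 kcal/mol lower.

The trifluoromethyl member has a reaction energy of -62.8 kcal/mol in a conductor-like polarizable continuum model of acetonitrile, the chloro member one of -51.2 kcal/mol; the trifluoromethyl member's reaction energy is the lower of the two, by 11.6 kcal/mol.

Subtracting the trifluoromethyl member's reaction energy from the chloro member's gives the energy of a formal exchange: the chloro member's reaction forwards, the trifluoromethyl member's backwards.

On going from the gas phase to the conductor-like model of acetonitrile the reaction energy of the trifluoromethyl member shifts by +1.6 kcal/mol, the one of the chloro member by +1.4 kcal/mol; that takes the difference from +11.8 kcal/mol to +11.6 kcal/mol: a change of 0.2 kcal/mol.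

From 229 reactions of this class 333 pairs were formed and counted: a reaction energy shifts by 0.9 kcal/mol in the median, a difference by 0.4 kcal/mol (sizes only); eight in ten differences change by 1.1 kcal/mol at most; 217 pairs can be ranked in the gas phase, and in the conductor-like model of acetonitrile the ranking is unchanged in 196, reversed in 1 and lost, as too close, in 20; that count includes this pair.

If a further pair from the class is to be judged, no correction is applied: the difference in the gas phase is taken over in the conductor-like model of acetonitrile, and eight times out of ten that misses by 1.1 kcal/mol or less; of the 217 ranked pairs the ranking survives in 196; one reaction energy alone shifts by 0.9 kcal/mol in the median, at least double the 0.4 kcal/mol of a difference; the accuracy of the continuum model is not what these counts test.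

The rule, applied to this pair, misses by 0.2 kcal/mol, within the 1.1 kcal/mol allowed; and the trifluoromethyl member keeps the lower reaction energy from the gas phase to the conductor-like model of acetonitrile.

How often such an estimate holds was counted on some computed cases of the class; for further cases it may hold less often.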